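What could the forecaster see, and what was hidden from it? It saw the drawn reactant `CNC(=O)/[CH:9]=[CH:7]/[CH2:5][CH2:3]/[CH:2]=[CH:4]/C` and the drawn product `CNC(=O)[C@H:9]([C@@H:4](C)[CH:2]=[CH2:3])[CH:7]=[CH2:5]`, the bonds that change, and the shape of the saddle point: the reacting atoms form a ring of six atoms, in a chair, with the amide s-cis. It saw no energy, no distance and no bond order.

The drawings alone tell a good deal. C3-C5 is a single bond in the middle of the chain, and it breaks. C4-C9 joins the two outer carbons, and it forms. C2-C3 rises to a double bond and so does C5-C7. C4-C2 drops to a single bond, and C7-C9 drops to a single bond as well. C9 bears the methylamide group and C4 bears a methyl group. In the reactant the carbonyl group stands next to the C7-C9 double bond. In the product C9 is a saturated carbon, and both double bonds end in a methylene group.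

From these features the forecaster reasoned toward its guesses. The forecaster thought the step should cost energy, since the reactant alkenes carry a substituent at each end and one of them is conjugated with the amide. It reasoned that the product would have only vinyl groups and an amide cut off from the alkene. The forecaster concluded that a step of this kind should have a late transition state. It therefore expected the forming bond to be shorter than the breaking bond at the saddle point. The forecaster argued that the end groups would stabilise allyl character, so that both partial bonds should be stretched somewhat beyond those of an unsubstituted chain. For the barrier it expected a value in the normal range of such rearrangements, which the energy cost would push up and the amide would pull down.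

What has to be known at the outset is whether there is one saddle point to talk about. On this, the path runs in one stage, and the saddle point has a single imaginary frequency of 457i cm-1.

How long is the new bond there? The optimised structure has C4-C9 measuring 2.15 Å at the transition state. On that distance, the forecast of 2.02 Å for C4-C9 was 0.13 Å too short, which counts as a hit.

And the bond that is given up? It appears as C3-C5 measuring 2.22 Å. The forecast of 2.15 Å for C3-C5 was 0.07 Å too short, which counts as a hit.

Distances do not say how far a bond has changed, so a measure has to be fixed: the charges are IAO charges and the bond orders are of Wiberg's kind, in the IAO basis, at B3LYP-D3(BJ)/def2-SVP. By that measure C4-C9 has made 45% of its change in bond order at the transition state, and C3-C5 has made 63% of its change in bond order. The same analysis says that on average the two forming and breaking bonds stand at 54% of their change in bond order. Where along the path does that place the saddle point? Here the blind forecast that the transition state would be late does not hold: this is a central transition state.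

What about the energy between the two sides, on which the forecaster leaned? A convention is needed before any energy is named: what follows is electronic energy at ωB97M-V/def2-TZVP on geometries from B3LYP-D3(BJ)/def2-SVP in the gas phase wherever nothing else is named, with each barrier counted from the reactant at its lowest located minimum. The two sides are then separated by a reaction energy in electronic energy between the separate, relaxed molecules of the two sides at ωB97M-V/def2-TZVP//B3LYP-D3(BJ)/def2-SVP in the gas phase that comes to 2.8 kcal/mol.

Does the surrounding medium matter for the climb? In the polar case, going from the gas phase to the SMD (solvation model based on density) continuum model of acetonitrile at B3LYP-D3(BJ)/def2-SVP, in electronic energy, raises the barrier, counted from the reactant at its lowest located minimum, by 1.2 kcal/mol. In the other medium, going from the gas phase to the SMD (solvation model based on density) continuum model of toluene at B3LYP-D3(BJ)/def2-SVP, in electronic energy, raises the barrier, counted from the reactant at its lowest located minimum, by 1.3 kcal/mol.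

How high, finally, is the climb itself? The saddle point stands at a barrier of 38.2 kcal/mol in electronic energy above the reactant at its lowest located minimum at ωB97M-V/def2-TZVP//B3LYP-D3(BJ)/def2-SVP in the gas phase. Set against this number, the blind forecast of 33.0 kcal/mol for the barrier in electronic energy above the reactant at its lowest located minimum at ωB97M-V/def2-TZVP//B3LYP-D3(BJ)/def2-SVP in the gas phase was 5.2 kcal/mol too low.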